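The bonds to be made in `C[C:6](C)=[C:5]=O.FC[C:7]#[CH:1]>>C[C:6]1(C)[C:5](=O)[CH:1]=[C:7]1CF` are C6-C7 and C5-C1, and the bonds that must give up one order are C6-C5 and C1-C7; no bond breaks outright. The step drawn here, read from left to right, is a [2+2] cycloaddition of a ketene with an alkyne to a cyclobutenone. The ketene `C[C:6](C)=[C:5]=O` has a cumulated core of C6, C5 and an oxygen, joined by two double bonds. C6 carries two methyl groups and no hydrogen. C5 carries no substituent at all: its bonds are the double bond to C6 and the double bond to oxygen. The alkyne `FC[C:7]#[CH:1]` has a triple bond between C1 and C7. C1 is the terminal carbon and bears one hydrogen. C7 is the internal carbon and bears a fluoromethyl group, with the fluorine on a methylene carbon next to C7. Each partner brings two adjacent carbons to the step: C6 and C5 from the ketene, C1 and C7 from the alkyne. In the step as drawn, C6-C7 forms between the two carbons that carry the substituents, and C5-C1 forms between the central ketene carbon and the terminal alkyne carbon. C6-C5 drops to a single bond. C1-C7, a triple bond in the alkyne, is a double bond in the product. The carbon-oxygen double bond at C5 is drawn as a double bond on both sides. What is new in `C[C:6]1(C)[C:5](=O)[CH:1]=[C:7]1CF` is a four-membered carbocycle of C5, C1, C7 and C6, with a ring ketone at C5, the two methyl groups on a saturated C6, and a ring double bond between C1 and C7. The geometries come from B3LYP-D3(BJ)/def2-SVP; the barriers, electronic energies in the gas phase, count from the separated molecules. From B3LYP-D3(BJ)/def2-SVP to ωB97M-V/def2-TZVP this step's barrier goes from 20.2 kcal/mol to 28.3 kcal/mol: by +8.1 kcal/mol. That move has a median of +6.8 kcal/mol in its class (65 steps computed alike) and runs from +5.8 kcal/mol to +8.1 kcal/mol in eight of ten: this step lies at the upper edge of that span. A next step of this class computed alike: its barrier at B3LYP-D3(BJ)/def2-SVP plus the class's median, give or take 1.3 kcal/mol, is what to expect at ωB97M-V/def2-TZVP: it held in eight of ten or more of these steps. For this step too the sum came within the allowance: 27.0 kcal/mol, 1.3 kcal/mol from its barrier at ωB97M-V/def2-TZVP; with nothing added the two barriers lie 8.1 kcal/mol apart; this step is itself among the 65 steps counted.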